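`c1ccc(-[c:1]2[n:3][n:7][n:6](-c3ccncc3)[n:2]2)cc1`

Which bonds change in this step, and what stands at its reacting atoms? A phenyl group sits on C1 and a pyridine ring, joined through the carbon para to its nitrogen, sits on N6 in `c1ccc(-[c:1]2[n:3][n:7][n:6](-c3ccncc3)[n:2]2)cc1>>c1ccc([C:1]#[N+:2][N-:6]c2ccncc2)cc1.[N:3]#[N:7]`. The step drawn here, read from left to right, is a loss of dinitrogen from a 2-substituted tetrazole to a nitrile imine. The reactant holds a five-membered ring of one carbon and four nitrogens, linked in the order C1, N3, N7, N6, N2 and back to C1. N3 and N7 carry no substituent, and N2 stands between the two substituted ring atoms, C1 and N6. C1 carries no hydrogen: its three neighbours are the phenyl carbon, N2 and N3. N6 has three neighbours as well: N2, N7 and the pyridine carbon. C1-N3 breaks and N6-N7 breaks. N3 and N7 leave as dinitrogen, `N#N`, drawn with a triple bond between them. The other product, `[C:1](#[N+:2][N-:6]c1ccncc1)c1ccccc1`, is an open chain of C1, N2 and N6. C1-N2 is drawn there as a triple bond. N2 carries a formal positive charge and N6 a formal negative charge, while the reactant as drawn carries no formal charge. C1 and N6 each have two neighbours in this product, and these two atoms form the ends of the chain. The geometries are those optimised in the gas phase, and a solvent model enters by single-point energies on them; one level serves throughout, B3LYP-D3(BJ)/def2-SVP, and the energies are electronic; every barrier is taken from the reactant at its lowest located minimum. For this step a barrier of 36.9 kcal/mol in the gas phase stands beside one of 37.3 kcal/mol in a conductor-like polarizable continuum model of toluene; that makes a shift of +0.4 kcal/mol. In the class as counted, 274 steps, a median shift of +1.7 kcal/mol is found, and a span of +0.6 kcal/mol to +2.0 kcal/mol for eight of ten; this step, itself counted, lies below that span. Where a further step of this class comes in, add 1.7 kcal/mol to its barrier in the gas phase to estimate the one in the conductor-like model of toluene, in most cases within 1.1 kcal/mol (so far does the span reach from its median); the margin takes up the spread of the shift: how near a continuum model comes to a real solvent is another matter; the margin of this class is larger than half of its median shift (1.1 kcal/mol against 1.7 kcal/mol): in eight of ten counted steps the barrier shifts the same way, by +0.6 kcal/mol at one end and +2.0 kcal/mol at the other. Carried out on this step, the rule gives 36.9 kcal/mol plus 1.7 kcal/mol, that is 38.6 kcal/mol, while the conductor-like model of toluene gives 37.3 kcal/mol, a distance of 1.3 kcal/mol, outside the margin; without the 1.7 kcal/mol of the rule the gap is 0.4 kcal/mol, the smaller of the two: here the 1.7 kcal/mol takes the estimate further off.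

How often such an estimate holds was counted on some computed cases of the class; for further cases it may hold less often.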